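`CCOC(=O)c1ccc(-[c:6]2[n:2][s:3][c:1](=O)[o:8]2)cc1`

Good morning, everyone, and take a look at the carbon marked C6. What sits on it? A benzene ring, and at the para position of that benzene ring an ethyl ester group. Next to C6 stand N2 and O8, and both belong to the heterocycle that C6 is part of. Go round that ring from C6: N2, then S3, then C1, then O8, and back to C6. The heterocycle of the reactant is a five-membered ring. Now put your finger on C1. It bears a carbonyl oxygen outside the ring, and its neighbours inside the ring are S3 and O8. What stands on N2, S3 and O8? No substituent at all.

Here is the reaction as drawn: `CCOC(=O)c1ccc(-[c:6]2[n:2][s:3][c:1](=O)[o:8]2)cc1>>CCOC(=O)c1ccc([C:6]#[N+:2][S-:3])cc1.O=[C:1]=[O:8]`.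

What has become of the ring? Look at the right-hand side and you find two molecules. One is carbon dioxide, built from C1, O8 and the carbonyl oxygen of C1. The other is a nitrile sulfide, in which C6 carries the same aryl group with its ester. In that nitrile sulfide, C6 is triple-bonded to N2, and N2 is bonded to S3, with a formal plus charge on N2 and a formal minus charge on S3.

So which bonds have to change? C6-O8 breaks, and S3-C1 breaks. Those two bonds break, and the ring comes apart into two fragments. C6-N2 ends as the triple bond of the nitrile sulfide. C1-O8 rises to a double bond. Does any new bond form between atoms that were apart on the left? No: every bond on the right links atoms that are already bonded in the reactant. The nitrogen-sulfur bond stays, and the ester group and the benzene ring stand as drawn on both sides.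

How high is the saddle point of this fragmentation?

Each number in a solvent rests on single points at the gas-phase geometries, in electronic energy at B3LYP-D3(BJ)/def2-SVP, and is set against the gas phase; the barrier is counted from the minimum at the reactant end of the path; up to 0.5 kcal/mol counts as about the same. The calculation gives a barrier of 34.2 kcal/mol in the gas phase for this step. The conductor-like model lowers the barrier by 0.8 kcal/mol in acetonitrile and lowers it by 0.4 kcal/mol in toluene: the second counts as about the same as in the gas phase. SMD lowers the barrier by 1.3 kcal/mol in acetonitrile and lowers it by 0.8 kcal/mol in toluene. The conductor-like model and SMD lie within 0.5 kcal/mol of each other in the barrier, for each solvent. By charge is meant the IAO charge. The labelled atoms are the ring atoms of the reactant as drawn, C1, N2, S3, C6 and O8, and at them C6-O8 and S3-C1 break, while C6-N2 and C1-O8 change in bond order. The labelled atoms bear 0.20 e less charge, whatever its sign, at the transition state than at the reactant end of the path. Of every 100 steps computed alike whose labelled atoms bear over 0.10 e less charge, signs aside, at the transition state, acetonitrile in the conductor-like model lowers the barrier in 31, leaves it about the same in 35 and raises it in 34: this step is one of the 31 with the lower barrier; in SMD acetonitrile lowers this step's barrier. With the geometries unchanged, a better level, ωB97M-V/def2-TZVP, gives this step a gas-phase barrier of 42.2 kcal/mol.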